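The bonds that have to be made and broken can be read from the labels of `CO[C:8]1=[CH:9][CH:5]=[CH:4]CC1.O=[N+]([O-])[C:7]#[C:2]C(F)(F)F>>CO[C@@:8]12CC[C@@H:4]([CH:5]=[CH:9]1)[C:7]([N+](=O)[O-])=[C:2]2C(F)(F)F`. As drawn, from left to right, this step is a Diels-Alder reaction with an alkyne as the dienophile.

Two new bonds form, C8-C2 and C4-C7, each joining a carbon of the diene to a carbon of the alkyne. No bond breaks outright, and the remaining changes are changes of multiplicity. C8-C9 drops to a single bond, C5-C4 drops to a single bond, and C9-C5 rises to a double bond. C2-C7 is a triple bond in the alkyne and a double bond in the product.

The diene is a six-membered carbocycle in which two methylene groups link C4 to C8. C8 carries the methoxy group, while C9, C5 and C4 carry one hydrogen each. The alkyne has no hydrogen at either end: C7 carries the nitro group and C2 carries the trifluoromethyl group. The new bonds pair the methoxy-bearing C8 with the trifluoromethyl-bearing C2, and the hydrogen-bearing C4 with the nitro-bearing C7.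

The product is a bicyclic molecule with C8 and C4 as its bridgeheads, both drawn as stereocentres. Three two-carbon bridges link them: the two methylene groups, the pair C9 and C5, and the pair C2 and C7. C8 and C4 each have a double bond in the diene and four single bonds in the product. C2 and C7 each have two neighbours in the alkyne and three in the product.

By reaction energy is meant the difference between the separate, relaxed molecules of the two sides; both levels are run on one set of geometries, from B3LYP-D3(BJ)/def2-SVP; the comparison is of electronic energies in the gas phase. From B3LYP/def2-SVP to B3LYP-D3(BJ)/def2-SVP this step's reaction energy goes from -52.7 kcal/mol to -64.7 kcal/mol: the reaction energy shifts by -12.0 kcal/mol. Among the 121 steps counted for this class, the median shift is -8.6 kcal/mol, with eight of ten between -10.8 kcal/mol and -6.9 kcal/mol; this step, one of those counted, lies under that span. With a further step of this class in hand, take 8.6 kcal/mol off its reaction energy at B3LYP/def2-SVP to estimate the one at B3LYP-D3(BJ)/def2-SVP, allowing 2.2 kcal/mol, that span's farthest reach from its median; such a margin covers the move from one level to the other and says nothing of the error left at the second. Worked on this step, -52.7 kcal/mol less 8.6 kcal/mol makes -61.3 kcal/mol; the calculation at B3LYP-D3(BJ)/def2-SVP has -64.7 kcal/mol; the difference, 3.4 kcal/mol, is outside the margin.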